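Which bonds have to be made and broken in `C[C:8](/[CH:6]=[N:4]/c1ccc(Cl)cc1)=[N+:5]=[N-:9]>>C[c:8]1[cH:6][n:4](-c2ccc(Cl)cc2)[n:9][n:5]1`, and what does each side of this step look like as drawn?

As drawn, from left to right, this step is a ring closure of an alpha-diazoimine to a 1,2,3-triazole.

The bond to be made is N4-N9: it joins the imine nitrogen N4 to N9, the terminal nitrogen of the diazo group, and it is the one new link between atoms on the product side. No connection between two atoms is gone on that side, so what has to be broken is double-bond character alone. In the form of the triazole drawn with localised bonds, N4-C6 and N5-C8 each drop to a single bond and C6-C8 rises to a double bond.

The left side is one open-chain molecule, neutral overall, with two formal charges: plus on N5 and minus on N9. At its reacting atoms, C8 bears a methyl group, C6 bears one hydrogen, and N4 bears a para-chlorophenyl group. The right side is also one molecule, a five-membered ring of C8, C6, N4, N9 and N5 with no formal charge on any atom.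

The geometries, the harmonic frequencies and the energies all come from one level, B3LYP-D3(BJ)/def2-SVP in the gas phase; both reaction energies are taken between the minima at the two ends of the path, the reactant side's energy being taken off the product side's; the class is one in which one molecule becomes another. In electronic energy the reaction energy is -20.5 kcal/mol, with zero-point energy -18.5 kcal/mol: this step's correction comes to +2.0 kcal/mol. The correction is a change in zero-point energy, the energy that every vibration keeps even at absolute zero: no molecule is gained or lost here, so the correction reflects stiffer or softer vibrations, not more or fewer of them. Across all classes, over 550 computed steps in which one molecule becomes another (none larger than 23 non-hydrogen atoms), +0.3 kcal/mol is the median correction, and from -1.0 kcal/mol to +2.1 kcal/mol lie four in five; for any such step of a class not counted here the electronic reaction energy stands as the estimate; margin 1.8 kcal/mol. Narrowed to this class (38 counted steps) the median correction is +2.0 kcal/mol and four in five fall between +2.0 kcal/mol and +2.2 kcal/mol; this step's own correction lies at the lower end of that range. Knowing the class sharpens the estimate: add 2.0 kcal/mol to the electronic reaction energy of a further step to reach the one with zero-point energy, margin 0.2 kcal/mol (how far that range reaches from its median); the two margins come from how far the corrections scatter; the error of the level itself is in neither. This step by the coarser rule: -20.5 kcal/mol unchanged, against -18.5 kcal/mol from the calculation, a gap of 2.0 kcal/mol, outside that rule's margin of 1.8 kcal/mol. The class's rule on this step: -20.5 kcal/mol plus 2.0 kcal/mol gives -18.5 kcal/mol, which is the computed value to the tenth; on this step the class's rule is the closer of the two.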